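Bonds to make and break in `[CH3:6][OH:1].C1CC([C:7](C2CC2)=[O:4])C1>>[CH2:6]=[O:1].C1CC([C@H:7](C2CC2)[OH:4])C1`: H6-C7 forms, H1-O4 forms, H6-C6 breaks, O1-H1 breaks. As drawn, from left to right, this step is an uncatalysed transfer of two hydrogens from an alcohol to a carbonyl group.

Sorting out who is who, for later me. The alcohol is methanol, `[CH3:6][OH:1]`: its carbon is C6 and its oxygen is O1. C6 bears three hydrogens, of which H6 is the one that moves, and O1 bears H1. The partner is a ketone, `C1CC([C:7](C2CC2)=[O:4])C1`, with C7 as the carbonyl carbon and O4 as the carbonyl oxygen. Beside O4, C7 bears a cyclobutyl group and a cyclopropyl group, and nothing else. The cyclobutyl ring has four carbons and the cyclopropyl ring has three. Neither ring has a bond among those that change, and both stay intact as drawn.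

Keep the two hydrogens apart, as they go to different atoms. H6 passes from carbon to carbon, C6 to C7. H1 passes from oxygen to oxygen, O1 to O4. Both come from the one methanol molecule, one from its carbon and one from its oxygen. Between the two molecules, hydrogens are all that cross: the heavy atoms of methanol and those of the ketone stay in separate molecules. In the same step C6-O1 rises to a double bond and C7-O4 drops to a single bond.

Out come formaldehyde, `[CH2:6]=[O:1]`, whose C6 keeps two hydrogens, and the secondary alcohol `[OH:4][C@H:7](C1CCC1)C1CC1`. Its C7 is a new stereocentre, drawn as one configuration, bearing the former H6, O4 and the two rings, and its O4 bears the former H1.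

Both barriers are electronic energies in the gas phase, counted from the separated molecules, on geometries from B3LYP-D3(BJ)/def2-SVP. 31.6 kcal/mol at M06-2X/def2-TZVP, 32.9 kcal/mol at ωB97M-V/def2-TZVP: this step's barrier moves by +1.3 kcal/mol between the two. Eight of ten of the 92 steps of its class computed alike show a move between +0.9 kcal/mol and +1.6 kcal/mol, with a median of +1.3 kcal/mol: this step lies inside that span. The barrier at M06-2X/def2-TZVP with the class's median added came within 0.4 kcal/mol of the barrier at ωB97M-V/def2-TZVP in eight of ten or more of these steps: allow for as much on a next step of the class. For this step the sum is 32.9 kcal/mol and the barrier at ωB97M-V/def2-TZVP 32.9 kcal/mol: 0.0 kcal/mol apart, within the allowance; with nothing added the two barriers lie 1.3 kcal/mol apart; this step is itself among the 92 steps counted.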